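`C[C:4](C)=[S+:2][O-:3].C[C:7]#[C:1]c1ccc(F)cc1`

C4 carries two methyl groups in the sulfine `C[C:4](C)=[S+:2][O-:3]`; its neighbour S2 bears the formal positive charge, and O3, bonded to S2, bears the formal negative charge. In the alkyne `C[C:7]#[C:1]c1ccc(F)cc1`, C7 carries a methyl group and C1 a para-fluorophenyl group, and these two carbons are joined by the triple bond. The product is `C[C:4]1(C)[S:2][O:3][C:7](C)=[C:1]1c1ccc(F)cc1`. The step drawn here, read from left to right, is a 1,3-dipolar cycloaddition of a sulfine (a thiocarbonyl oxide) to an alkyne.

The three-atom unit of the sulfine has C4 and O3 at its ends, with S2 between them. On the product side two bonds are new. C4-C1 forms between the sulfine carbon with its two methyl groups and the alkyne carbon with the aryl group. O3-C7 forms between the sulfine oxygen and the alkyne carbon with the methyl group. C4-S2 drops to a single bond, and the triple bond C1-C7 drops to a double bond. The formal charges on S2 and O3 are gone from the product, where S2 is a neutral atom with single bonds to C4 and O3. The new ring has five atoms, in the sequence C4, S2, O3, C7, C1. C4, with two methyl carbons, S2 and C1 as neighbours, now has four single bonds, whereas C7 and C1 each have three neighbours.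

Reaction energies are differences between the separate, relaxed molecules of the two sides; the geometries come from B3LYP-D3(BJ)/def2-SVP and stay the same at both levels; the comparison is of electronic energies in the gas phase. The reaction energy of this step is -55.7 kcal/mol at B3LYP-D3(BJ)/def2-SVP, -46.9 kcal/mol at ωB97M-V/def2-TZVP; the shift is +8.8 kcal/mol. Over 679 counted steps of this class, shifts run from +9.0 kcal/mol to +13.7 kcal/mol in eight cases of ten, with a median of +11.6 kcal/mol; this step, one of those counted, lies under that span. Given a further step of the class, the reaction energy at ωB97M-V/def2-TZVP is estimated as the one at B3LYP-D3(BJ)/def2-SVP plus 11.6 kcal/mol; the margin is 2.6 kcal/mol, that span's farthest reach from its median; it is the shift's spread that the margin measures: how near either level comes to the true value is another matter. Applied to this step, the rule turns -55.7 kcal/mol into -44.1 kcal/mol (plus 11.6 kcal/mol); at ωB97M-V/def2-TZVP the calculation gives -46.9 kcal/mol; 2.8 kcal/mol apart, outside the margin.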